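`c1ccc([C@@H:6]([C:5]#[CH:2])[O:3][CH:1]=[CH2:9])nc1`

Two bonds carry the step: C9-C2 forms and O3-C6 breaks. In the reactant `c1ccc([C@@H:6]([C:5]#[CH:2])[O:3][CH:1]=[CH2:9])nc1`, the carbon C6 bears the pyridyl ring, the alkyne C5-C2 and the oxygen O3, and O3 in turn holds the vinyl group made of C1 and C9. The chain runs from C9 through C1, O3, C6 and C5 to C2. Joining its two ends while the bond in its middle is cut shifts every bond between them. C1-O3 rises to a double bond and C9-C1 drops to a single bond, which turns the vinyl ether into an aldehyde. C6-C5 rises to a double bond, and C5-C2 is drawn triple in the reactant and double in the product, which turns the alkyne into an allene. The product is `[O:3]=[CH:1][CH2:9][CH:2]=[C:5]=[CH:6]c1ccccn1`, with the pyridyl ring on C6 at one end of the allene and the methylene C9 on C2 at the other. At the saddle point the reacting atoms form a ring of six atoms. The saddle point and the minima on both sides were optimised at B3LYP-D3(BJ)/def2-SVP; every other level enters as a single point on those structures.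

How high is the barrier of this rearrangement, and by how much does the number differ when another level evaluates the same structures? A convention comes before any value: energies are given in electronic energy at B3LYP-D3(BJ)/def2-SVP in the gas phase, unless something else is named, and a barrier is counted from the reactant at its lowest located minimum. The shifts are taken level by level, beginning with the two basis sets of one functional. For the smaller basis set, set against B3LYP-D3(BJ)/def2-SVP, M06-2X/6-31G(d)//B3LYP-D3(BJ)/def2-SVP raises the barrier, counted from the reactant at its lowest located minimum, by 6.4 kcal/mol, both in electronic energy in the gas phase. For the basis set with diffuse functions, set against B3LYP-D3(BJ)/def2-SVP, M06-2X/6-311+G(d,p)//B3LYP-D3(BJ)/def2-SVP raises the barrier, counted from the reactant at its lowest located minimum, by 6.5 kcal/mol, both in electronic energy in the gas phase. Next among the range-separated levels, set against B3LYP-D3(BJ)/def2-SVP, ωB97X-D/def2-SVP//B3LYP-D3(BJ)/def2-SVP raises the barrier, counted from the reactant at its lowest located minimum, by 7.5 kcal/mol, both in electronic energy in the gas phase. Then, set against B3LYP-D3(BJ)/def2-SVP, ωB97M-V/def2-TZVP//B3LYP-D3(BJ)/def2-SVP raises the barrier, counted from the reactant at its lowest located minimum, by 6.0 kcal/mol, both in electronic energy in the gas phase.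

The barriers themselves come next, all six levels side by side: with the saddle point and the minima on both sides kept as optimised at B3LYP-D3(BJ)/def2-SVP, the barrier in electronic energy above the reactant at its lowest located minimum in the gas phase comes to 25.5 kcal/mol at B3LYP-D3(BJ)/def2-SVP, 32.0 kcal/mol at M06-2X/6-311+G(d,p), 32.0 kcal/mol at M06-2X/6-31G(d), 26.6 kcal/mol at PBE0-D3(BJ)/def2-TZVP, 31.6 kcal/mol at ωB97M-V/def2-TZVP and 33.0 kcal/mol at ωB97X-D/def2-SVP.

What does the step release? The optimisation level yields a reaction energy in electronic energy between the separate, relaxed molecules of the two sides at B3LYP-D3(BJ)/def2-SVP in the gas phase that comes to -29.4 kcal/mol. The single point with the diffuse basis set returns a reaction energy in electronic energy between the separate, relaxed molecules of the two sides at M06-2X/6-311+G(d,p)//B3LYP-D3(BJ)/def2-SVP in the gas phase that comes to -23.9 kcal/mol. The calculation also finds a reaction energy in electronic energy between the separate, relaxed molecules of the two sides at ωB97M-V/def2-TZVP//B3LYP-D3(BJ)/def2-SVP in the gas phase that comes to -25.2 kcal/mol.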